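In `C/[C:1](=[CH:6]/[C:2](c1ccc(C(F)(F)F)cc1)=[O:4])[O:9][CH:8]=O>>C[C:1](/[CH:6]=[C:2](/c1ccc(C(F)(F)F)cc1)[O:4][CH:8]=O)=[O:9]`, the bond to be made is O4-C8 and the bond to be broken is O9-C8. As drawn, from left to right, this step is a 1,5-shift of an acyl group between the two oxygens of an enol ester of a 1,3-dicarbonyl compound. The reactant is built on a chain of three carbons, C1, C6 and C2, with an oxygen on each end. C1 bears a methyl group and O9, and a double bond joins it to C6, which carries one hydrogen. C2, bonded to C6, is a ketone carbon: it holds O4 as its carbonyl oxygen and bears an aryl ring with a trifluoromethyl group in the para position. O9 is the ester oxygen, and beyond it stands C8, a formyl carbon with one hydrogen and a carbonyl oxygen of its own. C8 keeps that hydrogen and that oxygen in this step, and it passes as a formyl group from O9 to O4. The methyl group stays on C1 and the aryl ring stays on C2. The four bonds of the chain between the two oxygens change as well: O4-C2 drops to a single bond, C2-C6 rises to a double bond, C6-C1 drops to a single bond, and C1-O9 rises to a double bond. The product is an enol ester whose ketone carbon is now C1, next to the methyl group, and whose ester oxygen is now O4, on C2 beside the aryl ring. Barriers from the reactant at its lowest located minimum, in electronic energy, in the gas phase, on geometries optimised at B3LYP-D3(BJ)/def2-SVP. Between M06-2X/def2-TZVP and ωB97M-V/def2-TZVP this step's barrier moves by -1.7 kcal/mol: from 13.4 kcal/mol to 11.7 kcal/mol. The 160 steps of its class computed alike show -2.1 kcal/mol in the median for that change, eight of ten between -2.6 kcal/mol and -1.7 kcal/mol: this step lies at the upper edge of that span. In eight of ten or more of these steps the class's median, added to the barrier at M06-2X/def2-TZVP, gave the barrier at ωB97M-V/def2-TZVP to within 0.5 kcal/mol: on a next step of the class computed alike allow for that much. This step's own sum, 11.3 kcal/mol, misses its barrier at ωB97M-V/def2-TZVP by 0.4 kcal/mol: within the allowance.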